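In `C[C:3](C)=[N+:6]=[N-:2].CC(C)(C)[C:9]#[C:5]C>>CC(C)(C)[C:9]1=[C:5](C)[C:3](C)(C)[N:6]=[N:2]1`, two bonds have to be made, C3-C5 and N2-C9, and none is drawn as breaking. The step drawn here, read from left to right, is a 1,3-dipolar cycloaddition of a diazo compound to an alkyne. Now read the two sides against each other. C3 carries two methyl groups and becomes a ring carbon, while C3-N6 drops to a single bond. C5 carries a methyl group and C9 a tert-butyl group; C5-C9, drawn triple on the left, is drawn double in the product. The new ring has five atoms: C9, C5, C3, N6 and N2.

What has to be known before anyone quotes a barrier for this step? Which kind of energy, counted from which starting point, with which method, in which surroundings? How far does the figure move when one of those choices changes? And where does the step end?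

Unless something else is named, an energy here is an electronic energy at ωB97M-V/def2-TZVP on geometries from B3LYP-D3(BJ)/def2-SVP in the gas phase and a barrier is counted from the complex of the two partners. With those choices named, the calculation arrives at a 19.3 kcal/mol barrier at ωB97M-V/def2-TZVP//B3LYP-D3(BJ)/def2-SVP in the gas phase, in electronic energy, above the complex of the two partners.

Is that figure a fact about the saddle point, or a fact about the method? Hold the structures still and change only the method that prices them: on the geometries optimised at B3LYP-D3(BJ)/def2-SVP, the saddle point's and those of the minima on both sides, the barrier in electronic energy above the complex of the two partners in the gas phase comes to 18.1 kcal/mol at B3LYP-D3(BJ)/def2-SVP, 16.9 kcal/mol at B3LYP-D3(BJ)/6-31G(d), 19.3 kcal/mol at M06-2X/6-31G(d), 20.8 kcal/mol at ωB97X-D/6-311+G(d,p) and 19.3 kcal/mol at ωB97M-V/def2-TZVP. A sceptic wants each shift spelled out against the level that supplied the geometries. From B3LYP-D3(BJ)/def2-SVP to B3LYP-D3(BJ)/6-31G(d)//B3LYP-D3(BJ)/def2-SVP the barrier, counted from the complex of the two partners, falls by 1.2 kcal/mol; both barriers are in electronic energy in the gas phase. Next, from B3LYP-D3(BJ)/def2-SVP to M06-2X/6-31G(d)//B3LYP-D3(BJ)/def2-SVP the barrier, counted from the complex of the two partners, rises by 1.2 kcal/mol; both barriers are in electronic energy in the gas phase. For the third comparison, from B3LYP-D3(BJ)/def2-SVP to ωB97X-D/6-311+G(d,p)//B3LYP-D3(BJ)/def2-SVP the barrier, counted from the complex of the two partners, rises by 2.7 kcal/mol; both barriers are in electronic energy in the gas phase.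

The surroundings are still open. What does a continuum around the molecules do to the figure? Going from the gas phase to a conductor-like polarizable continuum model of acetonitrile at B3LYP-D3(BJ)/def2-SVP, in electronic energy, raises the barrier, counted from the complex of the two partners, by 1.1 kcal/mol. One more check is due: going from the gas phase to the SMD (solvation model based on density) continuum model of acetonitrile at B3LYP-D3(BJ)/def2-SVP, in electronic energy, raises the barrier, counted from the complex of the two partners, by 1.1 kcal/mol. A second solvent gets the same two tests. Going from the gas phase to a conductor-like polarizable continuum model of toluene at B3LYP-D3(BJ)/def2-SVP, in electronic energy, moves the barrier, counted from the complex of the two partners, by 0.6 kcal/mol: the two values count as about the same. With the other model, going from the gas phase to the SMD (solvation model based on density) continuum model of toluene at B3LYP-D3(BJ)/def2-SVP, in electronic energy, moves the barrier, counted from the complex of the two partners, by 0.5 kcal/mol: the two values count as about the same.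

That leaves the last question, where the step ends. The step has a -48.3 kcal/mol reaction energy at B3LYP-D3(BJ)/def2-SVP in the gas phase, in electronic energy, between the minima at the two ends of the path. The calculation also assigns it a -54.1 kcal/mol reaction energy at ωB97M-V/def2-TZVP//B3LYP-D3(BJ)/def2-SVP in the gas phase, in electronic energy, between the minima at the two ends of the path.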